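What could be seen before any calculation, and what could not? The forecaster had the reactant `C[O:1][CH2:7][C@@:6](N)(O)[O:5]C` and the product `C[O:1][C@@:6](N)(O)[CH2:7][O:5]C`, and the four bonds that change. C6 carries an amino group, a hydroxyl group and the methoxy oxygen O5. Its neighbour C7 is a methylene that carries the other methoxy oxygen, O1. In the step C6-O5 breaks and C7-O1 breaks, while C6-O1 forms and C7-O5 forms, so the two methoxy groups trade carbons, and the reacting atoms form a ring of four atoms at the transition state. No energy, no distance and no bond order was in view.

How did the reasoning go from there? The forecaster reasoned that reactant and product share their connectivity and differ only in the sense of chirality at C6. It reasoned that the path should therefore be mirror-symmetric about its midpoint, so that the transition state should be central. The forecaster pictured each oxygen bridging the two carbons, and it expected both new bonds to stand at one and the same partial length. On the cost, the forecaster argued that such a double migration would suffer from poor overlap and from electron repulsion in the bridging region. It thought that the amino and hydroxyl groups on C6 could push electron density toward that carbon as O5 departs, which should ease the loosening there. It judged that the oxygen lone pairs might engage both carbons at once, while the plain methylene C7 would offer no such help. Balancing these, the forecaster expected a barrier beyond ordinary thermal reach. The donor groups on C6 were thought to keep the migrating oxygens close, so the bridging distances should be on the short side for such a structure.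

What has to be known at the start of the check? The geometry, beginning from the bonds as they stand at the minimum: the optimised structure has C6-O5 at 1.41 Å at the reactant end of the path and C7-O1 at 1.41 Å. How long is the new bond at C6 once the saddle point is reached? The calculation finds C6-O1 at 2.18 Å at the transition state. On that distance, the forecast of 1.95 Å for C6-O1 came out 0.23 Å too short. And the new bond at the methylene carbon? There the computed structure shows C7-O5 at 1.86 Å. The forecast of 1.95 Å for C7-O5 came out 0.09 Å too long, which counts as a hit.

Distances alone do not say how much bonding is left, and that calls for a definition: by bond order is meant the Wiberg bond order in the IAO basis, by charge the IAO charge, at B3LYP-D3(BJ)/def2-SVP. At C6 the saddle point has C6-O5 with a bond order of 0.15 at the transition state and C6-O1 with a bond order of 0.15. At C7 it has C7-O1 with a bond order of 0.43 and C7-O5 with a bond order of 0.43. How far along is each bond by this measure? For the breaking pair, C6-O5 has covered 87% of the way to its product bond order, and C7-O1 has covered 57% of the way to its product bond order. For the forming pair, C6-O1 has covered 13% of the way to its product bond order, and C7-O5 has covered 43% of the way to its product bond order. Where does that leave the saddle point as a whole? On average the four forming and breaking bonds stand at 50% of their change in bond order. Regarding its place on the path, the blind forecast that the transition state would be central holds: this is a central transition state.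

What remains is the height, and a height needs a convention: energies are given in electronic energy at ωB97M-V/def2-TZVP//B3LYP-D3(BJ)/def2-SVP in the gas phase, unless something else is named, and a barrier is counted from the minimum at the reactant end of the path. The two ends of the path are separated by a 0.1 kcal/mol reaction energy in electronic energy between the minima at the two ends of the path at ωB97M-V/def2-TZVP//B3LYP-D3(BJ)/def2-SVP in the gas phase. The climb to the four-membered arrangement comes out as a barrier of 79.9 kcal/mol in electronic energy above the minimum at the reactant end of the path at ωB97M-V/def2-TZVP//B3LYP-D3(BJ)/def2-SVP in the gas phase. As for the height, the blind forecast of 49.0 kcal/mol for the barrier in electronic energy above the minimum at the reactant end of the path at ωB97M-V/def2-TZVP//B3LYP-D3(BJ)/def2-SVP in the gas phase came out 30.9 kcal/mol too low.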